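I start with `[H]/N=[CH:1]/[O:5][C:2](N)=[C:8](C)C` and read what sits around the reacting atoms. C1 is the carbon of an imine group; it bears one hydrogen and is double-bonded to a nitrogen that carries a hydrogen of its own. C1 is also tied to O5. O5 bridges to C2. C2 bears an amino group and is double-bonded to C8. C8 carries two methyl groups.

Now the product, `[H]/N=[CH:1]/[C:8](C)(C)[C:2](N)=[O:5]`. C1 has left the oxygen and is attached to C8. I commit to the bond list. C8-C1 forms. C1-O5 breaks. C2-O5 rises to a double bond. C2-C8 drops to a single bond. The imine carbon moves from the oxygen end to the carbon end of the three-atom chain O5, C2, C8. The amino group stays on C2, and the two methyl groups stay on C8, which ends up with four carbon neighbours.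

What does the saddle point look like? The reacting atoms C1, O5, C2 and C8 form a ring of four atoms there. The saddle point and the minima on both sides of it were optimised at B3LYP-D3(BJ)/def2-SVP in the gas phase. Every other level is a single point on those geometries.

Two things are open. How high is the barrier? How much does the number depend on the level that is named with it?

I fix the convention: energies are given in electronic energy at B3LYP-D3(BJ)/def2-SVP in the gas phase, unless something else is named, and a barrier is counted from the minimum at the reactant end of the path.

I take the shifts one level at a time. The calculation finds that going from B3LYP-D3(BJ)/def2-SVP to M06-2X/def2-TZVP//B3LYP-D3(BJ)/def2-SVP, in electronic energy in the gas phase, raises the barrier, counted from the minimum at the reactant end of the path, by 3.4 kcal/mol. For the other level, going from B3LYP-D3(BJ)/def2-SVP to ωB97M-V/def2-TZVP//B3LYP-D3(BJ)/def2-SVP, in electronic energy in the gas phase, moves the barrier, counted from the minimum at the reactant end of the path, by 0.8 kcal/mol, which counts as about the same.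

Now the barriers themselves, in the same order of levels: the barrier in electronic energy above the minimum at the reactant end of the path in the gas phase, always with the saddle point and the minima on both sides as optimised at B3LYP-D3(BJ)/def2-SVP, comes to 41.4 kcal/mol at B3LYP-D3(BJ)/def2-SVP, 44.8 kcal/mol at M06-2X/def2-TZVP and 42.2 kcal/mol at ωB97M-V/def2-TZVP.

What remains is the reaction energy. At the geometry's own level I get a -26.6 kcal/mol reaction energy in electronic energy between the minima at the two ends of the path at B3LYP-D3(BJ)/def2-SVP in the gas phase. The next level yields a -25.5 kcal/mol reaction energy in electronic energy between the minima at the two ends of the path at M06-2X/def2-TZVP//B3LYP-D3(BJ)/def2-SVP in the gas phase. The remaining level returns a -27.8 kcal/mol reaction energy in electronic energy between the minima at the two ends of the path at ωB97M-V/def2-TZVP//B3LYP-D3(BJ)/def2-SVP in the gas phase.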